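Student: In `C=[C:3]([O:6]C)/[C:1](N)=[CH:7]\C>>C=[C:3]=[C:1](N)[CH:7](C)[O:6]C`, of the bond between the methoxy oxygen and the carbon that bears it and the bond from that oxygen to the methyl-bearing alkene carbon, which has come furthest at the transition state?

Tutor: The reactant `C=[C:3]([O:6]C)/[C:1](N)=[CH:7]\C` is drawn as a diene with a methoxy group on one inner carbon and an amino group on the other. The product `C=[C:3]=[C:1](N)[CH:7](C)[O:6]C` is drawn as an allene with the methoxy group on a saturated carbon. C7-O6 forms and C3-O6 breaks, and the reacting atoms make a ring of four atoms at the transition state.

In the order reactant end of the path, transition state, product end, the bonds that change have these Wiberg orders (IAO basis, at B3LYP-D3(BJ)/def2-SVP): C7-O6 0.01, 0.58, 0.97; C3-O6 1.07, 0.61, 0.00; C1-C7 1.74, 1.13, 0.95; C3-C1 1.01, 1.45, 1.80.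

With the methoxy oxygen O6 held between its old carbon and its new one, at the transition state C7-O6, which forms, has gone through 60% of its change in bond order, the most among the bonds that form or break, and C3-O6, which breaks, through 44%, the least.

C7-O6 makes up 56% of the stretching of the two forming and breaking bonds in the transition state's imaginary mode (664i cm-1): the largest share.

In e, and once more in the order reactant end of the path, transition state, product end, the labelled atoms bear these IAO charges, at B3LYP-D3(BJ)/def2-SVP: C7 -0.20, 0.10, 0.11; C1 0.09, -0.08, 0.05; C3 0.20, 0.15, -0.06; O6 -0.31, -0.31, -0.39.

C1 is the carbon that bears the amino group, and it lies between C3 and C7 in the chain; at the transition state C1 is more negative than at the reactant end of the path, by 0.17 e, and than at the product end, by 0.13 e.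

C7 is the alkene carbon with a methyl group and one hydrogen, the end of the chain that meets the oxygen; on the way to the transition state C7 has become more positive by 0.30 e: the largest such shift among the labelled atoms.

The Wiberg orders of an atom's own changing bonds, summed at the reactant end of the path, then at the transition state, then at the product end: C1 (C1-C7 and C3-C1): 2.75, 2.58, 2.75, with its lowest value at the transition state; C7 (C7-O6 and C1-C7): 1.75, 1.71, 1.92, with a value at the transition state that is neither its lowest nor its highest by as much as 0.10.

Lowest at the transition state, by 0.10 or more against both ends, in 95, neither lowest nor highest by that much in 5, highest in 0: that is how the sum of the orders of an atom's changing bonds stands in every 100 labelled atoms, in the steps computed for this set as this one was, that have two or more such bonds and are more negative at the transition state than at either end of the path; C1 is among the 95 with the lowest sum at the transition state.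

For the passage of the methoxy group from C3 to C7 the calculation gives a 79.3 kcal/mol barrier in electronic energy above the minimum at the reactant end of the path at ωB97M-V/def2-TZVP//B3LYP-D3(BJ)/def2-SVP in the gas phase.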